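A ring of six reacting atoms carries the bond changes at the transition state of `Cl[C:3](=[CH2:8])[CH:5]=[O:6].C1[CH:2]=[CH:9]1>>Cl[C:3]1=[CH:5][O:6][C@H:9]2C[C@H:2]2[CH2:8]1`: C8, C3, C5, O6, C9 and C2, named in their sequence around the ring. The transition state is exo. Four of these atoms belong to the open chain `[CH2:8]=[C:3](Cl)[CH:5]=[O:6]`: the methylene end C8, the chlorine-bearing carbon C3, the aldehyde carbon C5 and its oxygen O6. As drawn, C8-C3 and C5-O6 are double bonds, and the single bond C3-C5 links them. The other two atoms, C2 and C9, are the alkene carbons of `[CH:9]1=[CH:2]C1`, a three-membered ring closed by an unlabelled methylene carbon. Each of them bears one hydrogen and both are bonded to that same methylene carbon, so the two alkene ends are equivalent as drawn. The ends of the chain are C8 and O6, the ends of the alkene are C2 and C9, and joining them end to end closes a new ring. C8-C2 forms at one side and O6-C9 forms at the other: two bonds form and none breaks. The four remaining changes run through the bonds already present. C8-C3 drops to a single bond, C5-O6 drops to a single bond, C2-C9 drops to a single bond, and C3-C5 rises to a double bond. The product `Cl[C:3]1=[CH:5][O:6][C@H:9]2C[C@H:2]2[CH2:8]1` holds a six-membered ring of C3, C5, O6, C9, C2 and C8, with the new double bond between C3 and C5. The chlorine stays on C3, C5 keeps its hydrogen, and O6 now links C5 to C9 as an ether oxygen. The three-membered ring stays and shares the C2-C9 edge with the new ring, and C2 and C9 are both stereocentres as drawn.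

No structure was relaxed in a solvent: each number there rests on single points at the gas-phase geometries and is set against the gas phase; energies are electronic, at B3LYP-D3(BJ)/def2-SVP, the barrier counted from the complex of the two partners; 0.5 kcal/mol or less counts as about the same. The calculation finds a barrier of 13.5 kcal/mol in the gas phase for passage through this saddle point. In the conductor-like model acetonitrile raises the barrier by 0.1 kcal/mol and toluene raises it by 0.1 kcal/mol: both count as about the same as in the gas phase. In SMD acetonitrile raises the barrier by 0.2 kcal/mol and toluene raises it by 0.2 kcal/mol: both count as about the same as in the gas phase. Which of the two continuum models is used, the conductor-like one or SMD, moves the barrier by no more than 0.5 kcal/mol for either solvent. By charge is meant the IAO charge. The labelled atoms are C8, C3, C5 and O6 of the open chain and C2 and C9 of the alkene: C8-C2 and O6-C9 form there, C3-C5 rises to a double bond, and C8-C3, C5-O6 and C2-C9 each drop to a single bond. The labelled atoms bear about as much charge, whatever its sign, at the transition state as at the reactant end of the path. In every 100 steps computed alike whose labelled atoms bear about as much charge, signs aside, at the transition state, acetonitrile in the conductor-like model lowers the barrier in 51, raises it in 16 and leaves it about the same in 33: this step belongs to the 33 with about the same barrier; in SMD acetonitrile leaves this step's barrier about the same.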